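`C[N-:3][N+:7]#[C:6]C(F)(F)F.C[C:5](C)=[CH2:2]`

Five atoms make up the ring in which the bonds change at the transition state: N3, N7, C6, C5 and C2. In `C[N-:3][N+:7]#[C:6]C(F)(F)F` the chain N3-N7-C6 carries a methyl group on N3 and the trifluoromethyl group on C6. In `C[C:5](C)=[CH2:2]` C5 carries two methyl groups and C2 is the methylene end. Two bonds form, C6-C5 and N3-C2, and the ring closes in `C[N:3]1[CH2:2][C:5](C)(C)[C:6](C(F)(F)F)=[N:7]1`. C5-C2 drops to a single bond, and C6-N7 drops to a double bond. The step drawn here, read from left to right, is a 1,3-dipolar cycloaddition of a nitrile imine to an alkene.

How high is the barrier of this step? A sceptic first asks what that question leaves open. Which kind of energy is meant? And counted from which starting point?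

The terms come first: barriers are counted from the separated molecules; unless something else is named they are given in electronic energy, in the gas phase, at ωB97M-V/def2-TZVP//B3LYP-D3(BJ)/def2-SVP. On those terms the step faces a 9.3 kcal/mol barrier in electronic energy above the separated molecules at ωB97M-V/def2-TZVP//B3LYP-D3(BJ)/def2-SVP in the gas phase. What has to be known next is the effect of the vibrations at their lowest level. With that term included, the calculation has a 10.4 kcal/mol barrier in electronic energy with zero-point energy above the separated molecules at ωB97M-V/def2-TZVP//B3LYP-D3(BJ)/def2-SVP in the gas phase. Enthalpy is the next kind to ask about, and here the step shows a 9.8 kcal/mol barrier in enthalpy above the separated molecules at ωB97M-V/def2-TZVP//B3LYP-D3(BJ)/def2-SVP in the gas phase.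

One kind is still open, and for it the calculation arrives at a 23.7 kcal/mol barrier in free energy (harmonic, 1 atm) above the separated molecules at ωB97M-V/def2-TZVP//B3LYP-D3(BJ)/def2-SVP in the gas phase. The free energy of activation is the difference in free energy between the transition state and the starting point at a given temperature and standard state, and it is the quantity that enters a rate constant. Does the figure depend on how the low modes are handled? The alternative treatment gives a 23.7 kcal/mol barrier in free energy (low modes after Grimme, 1 atm) above the separated molecules at ωB97M-V/def2-TZVP//B3LYP-D3(BJ)/def2-SVP in the gas phase. The standard state is still open, and the two treatments give a 21.8 kcal/mol barrier in free energy (harmonic, 1 M) above the separated molecules at ωB97M-V/def2-TZVP//B3LYP-D3(BJ)/def2-SVP in the gas phase and a 21.8 kcal/mol barrier in free energy (low modes after Grimme, 1 M) above the separated molecules at ωB97M-V/def2-TZVP//B3LYP-D3(BJ)/def2-SVP in the gas phase.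

One question remains: is the separated pair the right zero? Another count gives a 13.1 kcal/mol barrier in electronic energy above the complex of the two partners at ωB97M-V/def2-TZVP//B3LYP-D3(BJ)/def2-SVP in the gas phase. That complex, the minimum at the reactant end of the path, is a starting point of its own. From the same minimum come a 12.2 kcal/mol barrier in enthalpy above the complex of the two partners at ωB97M-V/def2-TZVP//B3LYP-D3(BJ)/def2-SVP in the gas phase and a 16.2 kcal/mol barrier in free energy (harmonic, 1 atm) above the complex of the two partners at ωB97M-V/def2-TZVP//B3LYP-D3(BJ)/def2-SVP in the gas phase. The alternative treatment of the low modes gives a 14.9 kcal/mol barrier in free energy (low modes after Grimme, 1 atm) above the complex of the two partners at ωB97M-V/def2-TZVP//B3LYP-D3(BJ)/def2-SVP in the gas phase.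

How far apart do the two zeros lie? Counted from the complex of the two partners the barrier in electronic energy at B3LYP-D3(BJ)/def2-SVP in the gas phase is 6.6 kcal/mol higher than counted from the separated molecules. The depth of the complex is no sharp number here: in a double-zeta basis close partners borrow each other's basis functions, and that lowers both the complex and the transition state by a few kcal/mol against the separated molecules.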